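Which bonds does the step `CC(=O)[N-:3][N+:7](C)=[CH2:5].C/[CH:6]=[CH:1]/C=O>>CC(=O)[N:3]1[N:7](C)[CH2:5][C@H:6](C)[C@H:1]1C=O` make and lose, and what stands at its reacting atoms?

As drawn, from left to right, this step is a 1,3-dipolar cycloaddition of an azomethine imine to an alkene.

In the azomethine imine `[CH2:5]=[N+:7](C)[N-:3]C(C)=O`, an acetyl group sits on N3, which bears the formal negative charge. A methyl group sits on N7, which bears the formal positive charge and is doubly bonded to the methylene end C5. In the aldehyde `C/[CH:6]=[CH:1]/C=O`, a methyl group sits on C6 and a formyl group on C1, and these two groups are drawn trans across the double bond C6-C1. The reacting ends of the azomethine imine are N3 and C5; those of the aldehyde are C1 and C6. The new bond C5-C6 joins the methylene end to the carbon with the methyl group, and the new bond N3-C1 joins the acetyl-bearing nitrogen to the carbon with the formyl group. Neither molecule loses a bond outright: C5-N7 drops to a single bond, and C6-C1 drops to a single bond. The product `CC(=O)[N:3]1[C@H:1](C=O)[C@@H:6](C)[CH2:5][N:7]1C` is one neutral molecule, with both formal charges gone and a five-membered ring that holds the two nitrogen atoms. C1 and C6 are drawn there as stereocentres, each with a defined configuration.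

In this class two molecules become one; a reaction energy here is the product side's energy less the reactant side's, taken between the separate, relaxed molecules of the two sides; geometries, harmonic frequencies and energies are all computed at B3LYP-D3(BJ)/def2-SVP in the gas phase; free energies are for ideal gases at 298.15 K, each species at 1 atm. This step's reaction energy: -43.8 kcal/mol in electronic energy, -25.6 kcal/mol in free energy; the correction is +18.2 kcal/mol. By itself the entropy term is +14.8 kcal/mol: of two molecules' translation and rotation only one molecule's is left in the product; zero-point energy and thermal enthalpy make up the other +3.4 kcal/mol of the correction. Class aside, over 22,021 computed steps in which two molecules become one, none larger than 28 non-hydrogen atoms, the correction has a median of +18.1 kcal/mol, and four in five lie between +16.1 kcal/mol and +19.7 kcal/mol; so a step of no known class is estimated by its electronic reaction energy plus 18.1 kcal/mol, with 2.0 kcal/mol as the margin. That count is mostly of cycloadditions, though, and a whole class of any kind can lie outside its margin, often at about 15 kcal/mol. The 238 steps counted for this class have their median correction at +18.7 kcal/mol, and four in five of the corrections lie between +17.7 kcal/mol and +19.7 kcal/mol; this step's own correction lies inside that range. With the class known, add 18.7 kcal/mol to a further step's electronic reaction energy to get the one in free energy, with a margin of 1.0 kcal/mol, that range's farthest reach from its median; the margins told here describe the correction's spread, not the reaction energy's accuracy. Worked on this step, the rule by the count of molecules gives -25.7 kcal/mol; computed: -25.6 kcal/mol; 0.1 kcal/mol apart, inside the count's margin of 2.0 kcal/mol. By the class's median, -43.8 kcal/mol plus 18.7 kcal/mol, the estimate for this step is -25.1 kcal/mol: a gap of 0.5 kcal/mol to the computed -25.6 kcal/mol, inside the class's margin of 1.0 kcal/mol; of the two the rule by the count of molecules lands nearer.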